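The ketone `FC(F)(F)[C:9]1=[C:8](c2ccncc2)[C@H:6]2CC[C@@H:5]1[C:4]2=[O:2]` carries its reacting atoms in a bridged ring system. The carbonyl carbon C4, double-bonded to O2, is a one-atom bridge between C5 and C6. C5 is bonded to C9, which carries the trifluoromethyl group. C6 is bonded to C8, which carries the pyridyl ring. C8 and C9 are joined by the one carbon-carbon double bond of the reactant, and C5 and C6 are also linked through two methylene groups. Each of C5 and C6 thus has the same kinds of neighbours: C4, an alkene carbon, a methylene group and one hydrogen. The difference between them lies one bond further out, in the substituent on the neighbouring alkene carbon.

The step as drawn is `FC(F)(F)[C:9]1=[C:8](c2ccncc2)[C@H:6]2CC[C@@H:5]1[C:4]2=[O:2]>>[O+:2]#[C-:4].FC(F)(F)[C:9]1=[CH:5]CC[CH:6]=[C:8]1c1ccncc1`. The step drawn here, read from left to right, is a cheletropic loss of carbon monoxide from a cyclic ketone to a diene.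

Two bonds break, C6-C4 and C5-C4, and C4 leaves with O2. In the drawn structures C6-C8 rises to a double bond, and C9-C5 rises to a double bond. C8-C9 drops to a single bond, and C4-O2 rises to a triple bond. The ring that remains has six members. No bond to the pyridyl ring or to the trifluoromethyl group stands among those that change, although the two carbons carrying these groups are both involved.

From these structures the forecaster reasoned that the two bonds to C4 would go in a single stage, with one transition state and no intermediate. The forecaster judged the step strongly favourable on account of the triple bond in carbon monoxide and the conjugation of the new diene. The transition state should then come early on the path. The two bonds to C4 were not expected to be equivalent. The forecaster pictured the carbon skeleton taking up an electron pair, with negative charge gathering at the ends of developing allylic fragments. It reasoned that the trifluoromethyl group on C9 would stabilise such charge better than the aryl ring on C8 would. C5-C4 should therefore stretch ahead of C6-C4. The forecaster expected a ready loss of carbon monoxide under mild heating, and it reasoned that the substituents here would neither retard nor accelerate the step. From that the forecaster inferred a figure for the barrier.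

The questions for the path are how high it climbs, where the transition state lies, how the two bonds to C4 share their change, and whether an intermediate interrupts it. Energies are given in electronic energy at B3LYP-D3(BJ)/def2-SVP in the gas phase, unless something else is named, and a barrier is counted from the minimum at the reactant end of the path. The bond orders are of Wiberg's kind, in the IAO basis and the charges are IAO charges.

What to watch along the path is the pair of bonds holding the carbonyl carbon in the bridge: at 1% of the stretch of the path in which the bonds change the electronic energy at B3LYP-D3(BJ)/def2-SVP in the gas phase is 8.9 kcal/mol above the minimum at the reactant end of the path, with C6-C4 at 1.59 Å (bond order 0.87), C5-C4 at 1.62 Å (0.85).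

The next thing to follow is how this pair stretches on the way to the saddle point. Where does that saddle point lie? The transition state comes at 49% of the stretch of the path in which the bonds change. As to its position, the blind forecast that the transition state would be early does not hold: judged by how far the bond changes have come, the transition state is central.

How high does the path climb to reach it? The climb comes out as a barrier in electronic energy above the minimum at the reactant end of the path at B3LYP-D3(BJ)/def2-SVP in the gas phase that comes to 34.7 kcal/mol. Beside that value stands a barrier in electronic energy above the minimum at the reactant end of the path at ωB97M-V/def2-TZVP//B3LYP-D3(BJ)/def2-SVP in the gas phase that comes to 37.3 kcal/mol. On the height, the blind forecast of 20.0 kcal/mol for the barrier in electronic energy above the minimum at the reactant end of the path at B3LYP-D3(BJ)/def2-SVP in the gas phase lies 14.7 kcal/mol under the calculated value.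

The sequence at the carbonyl carbon remains to be read, and for this each bond has its own marker on the path. C6-C4 is half changed at 45% of the stretch of the path in which the bonds change, and C5-C4 is half changed at 43% of that stretch. At the transition state, C5-C4 and C6-C4 are about equally far along. The blind forecast that C5-C4 would change before C6-C4 along the path does not hold: along the path C5-C4 and C6-C4 change together. For the shape of the path, the forecast that the path would run in one stage holds: along the path the bonds change in one stage.

Just beyond the saddle point the same pair of bonds deserves a second look: at 50% of the stretch of the path in which the bonds change the electronic energy at B3LYP-D3(BJ)/def2-SVP in the gas phase is 34.6 kcal/mol above the minimum at the reactant end of the path, with C6-C4 at 2.09 Å (bond order 0.39), C5-C4 at 2.14 Å (0.36).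

The point at 50% of that stretch is not the path's end: its energy stands 26.8 kcal/mol above the minimum at the product end of the path. The whole path carries a reaction energy in electronic energy between the minima at the two ends of the path at B3LYP-D3(BJ)/def2-SVP in the gas phase that comes to 7.8 kcal/mol. The blind forecast that the step would be strongly favourable does not hold in electronic energy at this level: between these minima the step is uphill.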